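Take the reaction as drawn for the (methoxycarbonyl)methyl member: `[BH3-:1][NH3+:2].COC(=O)C[N:7]=[C:4](C)C>>[BH2:1][NH2:2].COC(=O)C[NH:7][CH:4](C)C`. On the left you see `[BH3-:1][NH3+:2]`, with H1 on B1 and H2 on N2. Beside it stands the imine `COC(=O)C[N:7]=[C:4](C)C`, where C4 carries two methyl groups and N7 carries the (methoxycarbonyl)methyl group. Now swap the partner for `C[C:4](C)=[N:7]c1ccccc1Cl`. What has changed? One group, the one on N7, and here it is 2-chlorophenyl. That group sits directly on a reacting atom. Read the bonds off the drawing: H2-N7 and H1-C4 form, while H2-N2 and B1-H1 break.

What would you expect from the structures alone? The forecaster reasoned that the aromatic ring would draw the lone pair of N7 into conjugation and make N7 a weaker base. It expected the proton transfer to be the demanding part for the 2-chlorophenyl member. It reasoned that a saturated carbon on N7 would keep more of the basicity, and that the proton transfer from N2 would then be easier. It also pictured the carbonyl oxygen reaching a spectator hydrogen on N2, which should pull the barrier down further. The forecaster expected the (methoxycarbonyl)methyl member to have the lower barrier, and it judged how wide the gap would be.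

Energies are given in electronic energy at ωB97M-V/def2-TZVP//B3LYP-D3(BJ)/def2-SVP in the gas phase, unless something else is named, and a barrier is counted from the separated molecules. The blind forecast that the (methoxycarbonyl)methyl member would have the lower barrier holds: the barrier in electronic energy above the separated molecules at ωB97M-V/def2-TZVP//B3LYP-D3(BJ)/def2-SVP in the gas phase for the (methoxycarbonyl)methyl member, 10.8 kcal/mol, is lower than that for the 2-chlorophenyl member, 14.4 kcal/mol. On the width of the gap, the blind forecast of 2.5 kcal/mol for the gap by which the (methoxycarbonyl)methyl member would lie below the other, both barriers taken in electronic energy above the separated molecules at ωB97M-V/def2-TZVP//B3LYP-D3(BJ)/def2-SVP in the gas phase, came out 1.1 kcal/mol too small, which counts as a hit. Going from one member to the other, the barrier in electronic energy above the separated molecules at ωB97M-V/def2-TZVP//B3LYP-D3(BJ)/def2-SVP in the gas phase of the 2-chlorophenyl member lies 3.6 kcal/mol above that of the (methoxycarbonyl)methyl member.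

Now step inside the two transition states. By bond order is meant the Wiberg bond order in the IAO basis, by charge the IAO charge, at B3LYP-D3(BJ)/def2-SVP. As for their place on the path, the transition state is early in both members. Begin at N7, where you made the change. How long is the new bond to H2? H2-N7 at the transition state of the (methoxycarbonyl)methyl member, 1.32 Å, is shorter than that bond at the transition state of the 2-chlorophenyl member, 1.37 Å. Then comes H2-N2, the bond that breaks as H2 moves across. H2-N2 at the transition state of the (methoxycarbonyl)methyl member, 1.27 Å, is longer than that bond at the transition state of the 2-chlorophenyl member, 1.22 Å. At the transition state of the (methoxycarbonyl)methyl member, H2-N2 and H2-N7 are about equally far along, and H2-N7 and H2-N2 are about equally far along at the transition state of the 2-chlorophenyl member.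

What about the other hydrogen, H1, on its way to C4? H1-C4 at the transition state of the (methoxycarbonyl)methyl member, 1.56 Å, is longer than that bond at the transition state of the 2-chlorophenyl member, 1.46 Å. At the transition state of the (methoxycarbonyl)methyl member, B1-H1 and H1-C4 are about equally far along, and B1-H1 and H1-C4 are about equally far along at the transition state of the 2-chlorophenyl member. Across the ring of moving atoms, H1-C4 and H2-N7 are about equally far along at the transition state of the 2-chlorophenyl member.

Where does the charge sit? The charge on N7 at the transition state of the (methoxycarbonyl)methyl member, -0.36 e, is more positive than that at the transition state of the 2-chlorophenyl member, -0.40 e. At the boron end, the charge on B1 at the transition state of the 2-chlorophenyl member, -0.19 e, is more positive than that at the transition state of the (methoxycarbonyl)methyl member, -0.23 e. For the hydrogen in transit, the charge on H1 at the transition state of the (methoxycarbonyl)methyl member, 0.00 e, is more negative than that at the transition state of the 2-chlorophenyl member, 0.03 e. The two members are about the same in the B1-H1 distance, the charge on H2 and the charge on C4, all at the transition state.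

Where does the step end? The reaction energy in electronic energy between the separate, relaxed molecules of the two sides at ωB97M-V/def2-TZVP//B3LYP-D3(BJ)/def2-SVP in the gas phase for the (methoxycarbonyl)methyl member, -28.7 kcal/mol, and that for the 2-chlorophenyl member, -29.3 kcal/mol, are about the same.

Does the barrier go along with the H1-C4 distance at the transition state?

In this pair the lower barrier in electronic energy above the separated molecules at ωB97M-V/def2-TZVP//B3LYP-D3(BJ)/def2-SVP in the gas phase goes with the longer H1-C4 distance at the transition state.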